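`Fc1cc(F)cc(-c2ccc[c:6]([N:3]=[N+:2]=[N-:1])[n:4]2)c1>>Fc1cc(F)cc(-c2ccc[c:6]3[n:3][n:2][n:1][n:4]23)c1`

`c1cc(-c2ccoc2)[n:4][c:6]([N:3]=[N+:2]=[N-:1])c1>>c1cc(-c2ccoc2)[n:4]2[n:1][n:2][n:3][c:6]2c1`

The two reactions drawn here belong to one class: read from left to right, each is an azide-tetrazole ring closure.

In the 3,5-difluorophenyl member and the 3-furyl member alike, the reacting core is one and the same: a pyridine ring whose ring nitrogen is N4, with an azide chain on the neighbouring ring carbon C6. The chain runs from N3, bonded to C6, through the central N2 to the terminal N1; as drawn, N2 bears a positive formal charge and N1 a negative one. In both reactions one bond forms, N4-N1, between the ring nitrogen and the end of the chain, and no bond breaks. C6-N3 gains double-bond character. The one group that differs stands on the other ring carbon bonded to N4. In the 3,5-difluorophenyl member it is a benzene ring carrying two fluorine atoms; in the 3-furyl member it is a five-membered ring holding one oxygen atom. This group is therefore attached next to N4, an atom that gains a bond, and none of the group's own atoms gains or loses a bond. Each product holds a five-membered tetrazole ring fused to a six-membered ring. The two rings share C6 and N4, the drawn product carries no formal charges, and the group keeps its place on the ring carbon beside N4.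

A gap is called only where it is larger than 1.0 kcal/mol; the geometries come from B3LYP-D3(BJ)/def2-SVP for both kinds of energy, the harmonic frequencies from the same level; all barriers here come from one level, B3LYP-D3(BJ)/def2-SVP, in the gas phase; a barrier means, for both members, the height above the reactant at its lowest located minimum; a free energy here means 298.15 K and an ideal gas at 1 atm for every molecule.

The 3,5-difluorophenyl member's barrier stands at 21.2 kcal/mol and the 3-furyl member's at 19.6 kcal/mol in electronic energy; between the two lies a gap of 1.6 kcal/mol, the 3-furyl member being the lower.

In free energy one finds a barrier of 21.7 kcal/mol for the 3,5-difluorophenyl member and of 20.1 kcal/mol for the 3-furyl member, a gap of 1.6 kcal/mol with the 3-furyl member as the lower.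

Between electronic energy and free energy the two barriers move by +0.5 kcal/mol (the 3,5-difluorophenyl member) and +0.5 kcal/mol (the 3-furyl member); the gap, the 3-furyl member's barrier less the 3,5-difluorophenyl member's, stays at -1.6 kcal/mol: no move, to the tenth.

Across 424 counted pairs of 368 reactions in this class, a gap moves by 0.1 kcal/mol in the median where a barrier moves by 0.3 kcal/mol (sizes alone), and by 0.3 kcal/mol or less in eight pairs of ten; among the 82 pairs with a called gap in electronic energy the order is the same in free energy for 79, the other way round for none and too close to call for 3; the count holds this pair too.

As for a further pair of this class, take the gap in electronic energy as the estimate of the gap in free energy, usually to within 0.3 kcal/mol; against a gap's 0.1 kcal/mol, a barrier's own median move is 0.3 kcal/mol: twice as much or more; these numbers leave aside how near the harmonic treatment comes to the truth.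

For this pair the gap's move is 0.0 kcal/mol: within the 0.3 kcal/mol of eight in ten; the 3-furyl member has the lower barrier in electronic energy and in free energy alike: the order holds.

How often such an estimate holds was counted on some computed cases of the class; for further cases it may hold less often.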